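`Fc1c(F)c(F)c([CH2:4][C:1][Cl:7])c(F)c1F`

Start with the groups on the two reacting carbons. C4 carries a benzene ring with five fluorines on it, the hydrogen named H4 and a second hydrogen, and it is joined to C1. Besides that link to C4, C1 carries only Cl7, so it has two bonds as drawn. The whole change is drawn as `Fc1c(F)c(F)c([CH2:4][C:1][Cl:7])c(F)c1F>>Fc1c(F)c(F)c(/[CH:4]=[CH:1]\[Cl:7])c(F)c1F`. As drawn, from left to right, this step is a 1,2-shift of hydrogen in a singlet carbene.

Reading the two sides against each other, one bond forms, H4-C1, and one breaks, H4-C4. C4-C1 rises to a double bond. Cl7 stays on C1, and the ring stays on C4. That leaves some plain questions for anyone planning around this step. How long are the two bonds to H4 at the transition state? How far has each of them changed by then? Which carbon gives up electrons as the hydrogen crosses? Where does the transition state lie between the two ends of the path, and what does the crossing cost?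

Take the lengths to begin with. As a yardstick, the path has H4-C4 at 1.11 Å at the reactant end of the path and H4-C1 at 1.09 Å at the product end of the path. The optimised transition state has lengths of 1.34 Å for H4-C1 and 1.30 Å for H4-C4 at the transition state.

For the next questions, by bond order is meant the Wiberg bond order in the IAO basis, by charge the IAO charge, at B3LYP-D3(BJ)/def2-SVP. The transition state carries an H4-C1 bond order of 0.43 at the transition state and an H4-C4 bond order of 0.47. Put as progress, H4-C1 has covered 44% of the way to its product bond order, and H4-C4 has covered 47% of the way to its product bond order. Around the reacting carbons, the same structure has a C4-C1 bond order of 1.46 and a C1-Cl7 bond order of 1.12.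

Now the electrons. The calculation starts from C4 with a charge of -0.28 e at the reactant end of the path and C1 with a charge of -0.14 e. The saddle point then has C4 with a charge of -0.14 e at the transition state and C1 with a charge of -0.26 e.

As for the position on the path, this is a central transition state, and along the path the bonds change in one stage.

That leaves the cost of the step and where it ends. Unless something else is named, an energy here is an electronic energy at ωB97X-D/def2-SVP on geometries from B3LYP-D3(BJ)/def2-SVP in the gas phase, and a barrier is counted from the reactant at its lowest located minimum. For the hydrogen to cross, the calculation puts in a barrier of 12.5 kcal/mol in electronic energy above the reactant at its lowest located minimum at ωB97X-D/def2-SVP//B3LYP-D3(BJ)/def2-SVP in the gas phase. At the far side of the crossing stands a -60.4 kcal/mol reaction energy in electronic energy between the separate, relaxed molecules of the two sides at ωB97X-D/def2-SVP//B3LYP-D3(BJ)/def2-SVP in the gas phase.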